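What has to be made and broken in `COC[C@:3]1(c2ccccc2)[CH2:4][C:7](=O)[O:9]1>>COC[C:3](c1ccccc1)=[O:9].O=[C:7]=[CH2:4]`, and what barrier does the calculation give for this step?

Two bonds break, C4-C3 and O9-C7, and the other two ring bonds, C4-C7 and C3-O9, each rise to a double bond. No new pair of atoms becomes bonded.

The step drawn here, read from left to right, is a [2+2] cycloreversion of a beta-lactone to a ketene and a carbonyl compound.

Let us read the reactant carefully. Its ring has four members. Going round it, C3 is joined to C4, C4 to C7, C7 to O9, and O9 back to C3, so the two bonds that break lie opposite each other in the ring, and the two that gain double-bond character lie opposite each other as well.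

Now look at what each ring atom carries. C3 is a stereocentre: besides its two ring bonds, it bears a phenyl group and a methoxymethyl group. C4 is a methylene carbon with two hydrogens and nothing else. C7 is the carbonyl carbon of the lactone, and its doubly bonded oxygen stands outside the ring and carries no label. O9 is the ring oxygen, singly bonded to C3 and to C7.

Cutting the ring leaves two molecules. In `COC[C:3](=[O:9])c1ccccc1`, O9 is now a ketone oxygen, doubly bonded to C3, which keeps its phenyl and methoxymethyl groups and is no longer a stereocentre. In `[CH2:4]=[C:7]=O`, the new double bond C4-C7 joins a methylene end to a carbon that still bears its original oxygen.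

Gas phase, electronic energies, barriers from the reactant at its lowest located minimum; the geometries come from B3LYP-D3(BJ)/def2-SVP.

This step's barrier is 49.4 kcal/mol at B3LYP/def2-SVP and 48.6 kcal/mol at B3LYP-D3(BJ)/def2-SVP: it moves by -0.8 kcal/mol.

For that change the class's median is -0.6 kcal/mol over 161 steps computed alike; eight of ten lie between -1.1 kcal/mol and 0.0 kcal/mol; this step lies inside that span.

A next step of this class computed alike: its barrier at B3LYP/def2-SVP plus the class's median, give or take 0.6 kcal/mol, is what to expect at B3LYP-D3(BJ)/def2-SVP: it held in eight of ten or more of these steps.

Tried on this step: 48.8 kcal/mol expected, 48.6 kcal/mol found at B3LYP-D3(BJ)/def2-SVP: off by 0.2 kcal/mol, inside the allowance.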